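Take nothing on trust, not even the arrow. Begin at the reactant end of the path, before any bond has started to change, with the reaction as drawn: `C[C:2](=[CH2:7])[CH-:4][N+:1](C1CCCC1)=[CH2:6]>>C[C:2]1=[CH:4][N:1](C2CCCC2)[CH2:6][CH2:7]1`. The step drawn here, read from left to right, is a 1,5-electrocyclisation of a C-vinyl azomethine ylide.

What does the drawing itself say? On the left, N1 carries a formal positive charge, the cyclopentyl group, a double bond to the methylene end C6 and a single bond to C4. C4 carries a formal negative charge and one hydrogen. C2 is joined to C4 by a single bond, to a methyl group, and by a double bond to the other methylene end, C7. That makes an open chain of five atoms: C6, N1, C4, C2, C7. On the right, C6 and C7 are bonded, so a five-membered ring closes, and no formal charge remains.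

Now count what has to change. One bond forms, C6-C7, and nothing breaks. N1-C6 drops to a single bond. C2-C7 drops to a single bond. C4-C2 rises to a double bond. Check the hydrogens as well: C6 and C7 carry two each on both sides, C4 carries one on both sides, so no hydrogen moves. The methyl group stays on C2 and the cyclopentyl group stays on N1.

The drawing ends there, and numbers need their terms stated. For what comes next, unless something else is named, an energy here is an electronic energy at B3LYP-D3(BJ)/def2-SVP in the gas phase and a barrier is counted from the minimum at the reactant end of the path. Likewise, by bond order is meant the Wiberg bond order in the IAO basis.

Take the two open ends, C6 and C7. How far apart do they stand at a point on the way up, and at what energy? At 25% of the stretch of the path in which the bonds change, the electronic energy at B3LYP-D3(BJ)/def2-SVP in the gas phase is 8.8 kcal/mol above the minimum at the reactant end of the path, with C6-C7 at 2.62 Å (bond order 0.32).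

Where does the transition state lie? The transition state is reached at 37% of the stretch of the path in which the bonds change.

How high does it stand? The calculation finds a barrier of 10.0 kcal/mol in electronic energy above the minimum at the reactant end of the path at B3LYP-D3(BJ)/def2-SVP in the gas phase. Beside it stands a barrier of 9.3 kcal/mol in electronic energy above the minimum at the reactant end of the path at ωB97M-V/def2-TZVP//B3LYP-D3(BJ)/def2-SVP in the gas phase.

Is that transition state early or late, and by what measure? Early or late is judged here by the bond order: the forming bond has come 32% of its way at the transition state (early under 40%, late over 60%), which makes it early; the place on the way, in per cent of the stretch, is a second measure.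

And where on the stretch does the new bond reach the middle of its change? C6-C7 reaches half of its change at 51% of the stretch of the path in which the bonds change.

Back to C6-C7 once more. What length and what bond order does it show toward the close of the stretch? At 97% of the stretch of the path in which the bonds change, the electronic energy at B3LYP-D3(BJ)/def2-SVP in the gas phase is 23.9 kcal/mol below the minimum at the reactant end of the path, with C6-C7 at 1.74 Å (bond order 0.95).

The path goes on beyond the point at 97% of that stretch: the energy there is still 14.5 kcal/mol above the minimum at the product end of the path. The calculation gives a reaction energy that comes to -38.4 kcal/mol in electronic energy between the minima at the two ends of the path at B3LYP-D3(BJ)/def2-SVP in the gas phase.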